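In `C[Si](C)(C)[N:8]=[N+:1]=[N-:3].CS[C:9]#[CH:4]>>CS[c:9]1[n:3][n:1][n:8]([Si](C)(C)C)[cH:4]1`, the bonds to be made are N8-C4 and N3-C9. As drawn, from left to right, this step is a 1,3-dipolar cycloaddition of an azide to an alkyne. The azide `C[Si](C)(C)[N:8]=[N+:1]=[N-:3]` has an unbranched chain of three nitrogen atoms, N8, N1 and N3, drawn with the double bonds N8-N1 and N1-N3, a positive formal charge on N1 and a negative one on N3. N8, at one end of the chain, carries a trimethylsilyl group: a silicon atom with three methyl groups. The alkyne `[CH:4]#[C:9]SC` has the triple bond C4-C9 at the end of its carbon skeleton; C4 bears one hydrogen, and C9 bears the sulfur atom of a methylthio group. N8 bonds to the hydrogen-bearing carbon C4, and N3 bonds to the sulfur-bearing carbon C9. The product `CS[c:9]1[cH:4][n:8]([Si](C)(C)C)[n:1][n:3]1` contains a new five-membered triazole ring made of N8, N1, N3, C9 and C4, in which N8 bears the silyl group, C4 its hydrogen and C9 the methylthio group. In this class two molecules meet at the saddle point; level, geometries and harmonic frequencies: B3LYP-D3(BJ)/def2-SVP, gas phase; both barriers count from the separated molecules. No vibration is ever at rest; what all of them keep at absolute zero is the zero-point energy, and its change enters the barrier. This step's barrier goes from 15.3 kcal/mol in electronic energy to 15.9 kcal/mol with zero-point energy: by +0.6 kcal/mol. Counted over 177 of the class's steps, the correction has a median of +0.7 kcal/mol; the middle four fifths reach from +0.5 kcal/mol to +0.9 kcal/mol; the step told here lies inside that range. For a further step of the class: its electronic barrier plus 0.7 kcal/mol, margin 0.2 kcal/mol: enough in at least four of five counted steps. This step's own sum, 16.0 kcal/mol, misses the computed 15.9 kcal/mol by 0.1 kcal/mol: inside the margin.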